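Let us put on the board what the forecaster could see: the structures, the bonds that change, the level and the medium. The numbers of the calculation stayed hidden from it. The step as drawn is `C1[C@]2(CC[C@@](c3nnc(o3)C)(C1)CC2)N(c1nn(C(C)C)c(n1)Oc1cccc(Cl)c1)[C:9]([O:3][C:1]([CH3:2])(C)C)=[O:5]>>C(n1c(nc(N([C:9]([OH:5])=[O:3])[C@]23CC[C@](CC3)(c3nnc(o3)C)CC2)n1)Oc1cc(Cl)ccc1)(C)C.[CH2:2]=[C:1](C)C`. As drawn, the step is a loss of isobutene from a tert-butyl carbamate.

We read the labels together. C9 is the carbamate carbon, bonded to nitrogen, to the carbonyl oxygen O5 and to O3. That nitrogen also carries a triazole ring and a bicyclic carbon cage. O3 carries the tertiary carbon C1, and C2 is one of the three methyl carbons on C1, with H2 on it. Across the arrow, O5-H2 forms, while O3-C1 and C2-H2 break. C9-O5 becomes single, C9-O3 becomes a double bond, and C1-C2 rises to a double bond. The products are a carbamic acid and isobutene.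

The forecaster reasoned that the tertiary centre C1 would carry positive charge well. It expected a strongly polarized transition state. The forecaster argued that charge separation would find no stabilization in the gas phase. It reasoned that tertiary alkyl esters and carbamates need a high temperature, and it inferred an activation energy from that. It judged that the triazole ring would make O5 less basic and the carbamate a better leaving group, and that these two effects would roughly offset each other. It argued that an electronic barrier should stand slightly above that activation energy, since the zero-point reduction for the transferring hydrogen would be absent. The forecaster pictured H2 in flight and only partly transferred. It reasoned that a strongly basic carboxylate-like O5 and an acidic cation-like methyl group would favour a fairly central position. It expected a stretched C2-H2 and an O5-H2 distance somewhat longer than that.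

Now we turn to the calculation. The neural network potential OrbMol v2 produced the coordinates and energies. The potential aims to copy ωB97M-V/def2-TZVPD. Every electronic energy includes a correction from a small network taught on related steps at the potential's target DFT level. The measure is gas-phase electronic energy, from the starting minimum.

How high is the step? The climb comes out as a barrier of 42.3 kcal/mol. The blind guess of 40.0 kcal/mol for the barrier came out 2.3 kcal/mol too low. For the step as a whole we write down a 13.3 kcal/mol reaction energy, between the two end minima, the products lying together as one complex. One initial conformer lies behind the barrier.

Now the geometry, with the heavy atoms up first. The reactant has O3-C1 measuring 1.46 Å in the path's first minimum. The saddle point shows an O3-C1 length of 2.17 Å at the saddle.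

What do the bonds look like in that picture? GFN2-xTB provided the bond orders, of Wiberg's kind. Around C9 we write C9-O5 with a bond order of 1.34 in the transition structure and C9-O3 with a bond order of 1.43. At C1 we have C1-C2 with a bond order of 1.37 and O3-C1 with a bond order of 0.21. For H2 the board gets C2-H2 with a bond order of 0.53 and O5-H2 with a bond order of 0.30.

Now the distances around H2, carbon side first. The reactant has C2-H2 at 1.09 Å at the path's reactant end. The saddle point gives C2-H2 measuring 1.27 Å at the transition state. The guess of 1.28 Å for C2-H2 turned out 0.01 Å too long.

On the oxygen side, the product has an O5-H2 separation of 0.98 Å at the product end of the path. The saddle point gives an O5-H2 length of 1.37 Å in the transition state. The guess of 1.38 Å for O5-H2 lay 0.01 Å too long. Zero-point energy is missing from the electronic energies, and a hydrogen moves in this step.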